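At the reactant end of the path stand two separate molecules, and the reaction as drawn is `CC(C)(C)[C:9]#[N+:5][N-:4]C.C[Se][CH:8]=[CH2:1]>>C[Se][C@@H:8]1[N:4](C)[N:5]=[C:9](C(C)(C)C)[CH2:1]1`.

As drawn, from left to right, this step is a 1,3-dipolar cycloaddition of a nitrile imine to an alkene.

In the nitrile imine, three heavy atoms form a chain with formal charges on it. C9 carries the tert-butyl group and is drawn with a triple bond to N5. N5 bears the positive charge, and N4 bears the negative charge and a methyl group. In the alkene, C8 carries the selenium atom with its own methyl group, and C1 is the methylene end.

Two bonds form, C9-C1 and N4-C8. On the product side the formal charges are gone and a ring of five atoms stands in their place. Read round that ring, C9 is bound to C1, C1 to C8, C8 to N4, N4 to N5, and N5 back to C9. C9-N5 is drawn there as a double bond, and C1-C8 drops to a single bond. C8 holds the selenium group and is now a stereocentre.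

Two conventions hold from here on. The level is B3LYP-D3(BJ)/def2-SVP in the gas phase, the energies are given in electronic energy and a barrier is counted from the complex of the two partners, unless something else is named. Alongside it, the bond orders are of Wiberg's kind, in the IAO basis.

The atoms to watch are the two pairs that the new bonds will join. How far apart do C9 and C1 stand at this end of the path, and N4 and C8? At 3% of the stretch of the path in which the bonds change, the electronic energy at B3LYP-D3(BJ)/def2-SVP in the gas phase is 5.9 kcal/mol above the complex of the two partners, with C9-C1 at 2.75 Å (bond order 0.06), N4-C8 at 2.83 Å (0.05).

The next matter is the height of the path. How high is the transition state that lies ahead? The calculation places it at a 9.0 kcal/mol barrier at B3LYP-D3(BJ)/def2-SVP in the gas phase, in electronic energy, above the complex of the two partners. Beside that figure stands a 10.8 kcal/mol barrier at ωB97M-V/def2-TZVP//B3LYP-D3(BJ)/def2-SVP in the gas phase, in electronic energy, above the complex of the two partners.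

A transition state has a place on the path as well as a height. Where on the path does this one lie? 36% of the stretch of the path in which the bonds change lies before the transition state.

Place is one measure, and bond change is another. How far have the two forming bonds come in bond order at the transition state? At the transition state the two forming bonds stand, on average, at 22% of their change in bond order; under 40% counts as early and over 60% as late, so it is early; the per cent of the stretch measures something else, the place on the way.

Now the view moves to the closing end of the stretch, and to the same two pairs of atoms. What lengths and bond orders do C9-C1 and N4-C8 show there? At 100% of the stretch of the path in which the bonds change, the electronic energy at B3LYP-D3(BJ)/def2-SVP in the gas phase is 45.6 kcal/mol below the complex of the two partners, with C9-C1 at 1.56 Å (bond order 0.98), N4-C8 at 1.64 Å (0.90).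

At 100% of that stretch the path is not yet at its end: the energy there lies 14.6 kcal/mol above the minimum at the product end of the path. For the step as a whole, the calculation finds a -60.2 kcal/mol reaction energy at B3LYP-D3(BJ)/def2-SVP in the gas phase, in electronic energy, between the minima at the two ends of the path.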